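`C[C@@:4]12[N:10]=[N:9][C@@H:8]([N:7]=[N:6]1)[C:3](C)=[C:1]2Br`

The bonds that have to be broken are C4-N6 and N7-C8, in the step drawn as `C[C@@:4]12[N:10]=[N:9][C@@H:8]([N:7]=[N:6]1)[C:3](C)=[C:1]2Br>>C[c:4]1[n:10][n:9][cH:8][c:3](C)[c:1]1Br.[N:7]#[N:6]`. As drawn, from left to right, this step is a retro-Diels-Alder loss of dinitrogen from the bicyclic adduct of an azine and an alkyne. The reactant `C[C:3]1=[C:1](Br)[C@:4]2(C)[N:10]=[N:9][C@H:8]1[N:7]=[N:6]2` is a bicycle with two bridgehead carbons, C4 and C8, linked by three bridges of two atoms each: N10 and N9, N6 and N7, C1 and C3. Each bridge is drawn with a double bond. C4 carries a methyl group and C8 a hydrogen; C1, bonded to C4, carries bromine, and C3, bonded to C8, carries a second methyl group. Both bonds to be broken run from a bridgehead carbon to nitrogen, and breaking them takes the bridge of N6 and N7 out whole. One product is dinitrogen `[N:7]#[N:6]`, whose bond N6-N7 is drawn double in the reactant and triple in the product. The other product, `C[c:3]1[cH:8][n:9][n:10][c:4](C)[c:1]1Br`, is a pyridazine, a six-membered ring of C4, N10, N9, C8, C3 and C1 with its two nitrogens adjacent. Neither product holds a bond between atoms that are unbonded in the reactant. C4-N10, C4-C1, C8-N9 and C8-C3 are drawn single in the reactant and N9-N10 double; in the product all five are bonds of the unsaturated ring. Electronic energies in the gas phase are used throughout; by reaction energy is meant the difference between the separate, relaxed molecules of the two sides; both levels are run on one set of geometries, from B3LYP-D3(BJ)/def2-SVP. This step's reaction energy reads -66.0 kcal/mol at B3LYP/def2-SVP and -60.9 kcal/mol at B3LYP-D3(BJ)/def2-SVP, a shift of +5.1 kcal/mol. In this class, with 44 steps counted, shifts run from +5.0 kcal/mol to +5.3 kcal/mol in eight cases of ten, with a median of +5.1 kcal/mol; among those counted, this step lies inside that span. As to a further step of the class, the class's rule gives that step's reaction energy at B3LYP-D3(BJ)/def2-SVP as the one at B3LYP/def2-SVP plus 5.1 kcal/mol, usually to within 0.2 kcal/mol (how far that span reaches from its median); the margin tells how well the one level can stand in for the other in this class, not how accurate either is. On this step -66.0 kcal/mol plus 5.1 kcal/mol gives -60.9 kcal/mol, which is the value computed at B3LYP-D3(BJ)/def2-SVP to the tenth.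

How often such an estimate holds was counted on some computed cases of the class; for further cases it may hold less often.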